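Which bonds have to be made and broken in `C[C:1]1=[CH:7][CH2:11][CH:4]=[C:6](Cc2ccccc2)[CH2:10]1>>C[c:1]1[cH:7][cH:11][cH:4][c:6](Cc2ccccc2)[cH:10]1.[H][H]`? H11-H10 has to form, while H11-C11 and C10-H10 have to break. The step drawn here, read from left to right, is a loss of dihydrogen from a cyclohexa-1,4-diene to an arene.

What are you looking at in the reactant? It is a six-membered carbon ring that reads C1, C7, C11, C4, C6, C10 as you go round it, with C1-C7 and C4-C6 drawn as its two double bonds. Where do the departing hydrogens sit? H11 sits on C11 and H10 on C10, and each of these two ring carbons bears two hydrogens as drawn. C1 bears a methyl group and C6 a benzyl group. C10 lies between those two carbons, whereas C11 has C7 and C4 as its neighbours, each bearing one hydrogen.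

What is new in the products? You get dihydrogen, made of H11 and H10, and a benzene ring in which C11 and C10 each bear one hydrogen. C11-C7, C11-C4, C1-C10 and C10-C6 gain double-bond character, and C7-C1 and C6-C4, drawn double in the diene, are now bonds of the benzene ring.

Both barriers are electronic energies in the gas phase, counted from the reactant at its lowest located minimum, on geometries from B3LYP-D3(BJ)/def2-SVP. +0.5 kcal/mol: by so much this step's barrier moves from B3LYP-D3(BJ)/def2-SVP, 47.2 kcal/mol, to B3LYP-D3(BJ)/def2-TZVP, 47.7 kcal/mol. The class's own record, 100 steps computed alike: a median move of +0.4 kcal/mol, eight of ten from +0.2 kcal/mol to +0.6 kcal/mol: this step lies inside that span. What carries over to a next step computed alike is the barrier at B3LYP-D3(BJ)/def2-SVP plus the class's median, with an allowance of 0.2 kcal/mol, as an estimate of the barrier at B3LYP-D3(BJ)/def2-TZVP: the sum lay that near in eight of ten or more of the steps counted. With nothing added this step's barriers at B3LYP-D3(BJ)/def2-SVP and at B3LYP-D3(BJ)/def2-TZVP lie 0.5 kcal/mol apart; the sum with the median, 47.6 kcal/mol, is 0.1 kcal/mol off, within the allowance. This step is one of the 100 steps counted.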